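Look at the drawing and start with the groups on the reacting atoms: `N#Cc1ccc([C@@:3]2(C(F)(F)F)[CH2:4][C:1](=O)[O:5]2)cc1>>N#Cc1ccc([C:3](C(F)(F)F)=[O:5])cc1.O=[C:1]=[CH2:4]`. The step drawn here, read from left to right, is a [2+2] cycloreversion of a beta-lactone to a ketene and a carbonyl compound.

What does C3 carry? Outside the ring it has two groups: a trifluoromethyl group and a benzene ring, whose cyano group stands para to C3. C3 has no hydrogen, and as drawn it is a stereocentre. What about its neighbours? C4 is a methylene carbon, with two hydrogens beyond its two ring bonds. C1 is the carbonyl carbon of the lactone, and it bears an oxygen outside the ring through a drawn double bond. O5 is the ring oxygen, bonded to C3 and to C1.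

The lactone ring has four members. Go round it and you meet C3, C4, C1 and O5, then C3 again. No atom in the drawing carries a formal charge.

Which bonds change? All four bonds of that ring do. C4-C3 breaks. O5-C1 breaks. C4-C1 rises to a double bond. C3-O5 rises to a double bond.

What do you have at the end? You have two molecules in place of one. The first is the ketene `[CH2:4]=[C:1]=O`, where C1 now bears a double bond to C4 beside its double bond to oxygen. The second is the ketone `N#Cc1ccc([C:3](=[O:5])C(F)(F)F)cc1`, where C3 now bears a double bond to O5 and is no longer a stereocentre.

Gas phase, electronic energies, barriers from the reactant at its lowest located minimum; the geometries come from B3LYP-D3(BJ)/def2-SVP. This step's barrier reads 57.3 kcal/mol at M06-2X/def2-TZVP and 57.7 kcal/mol at ωB97M-V/def2-TZVP, a move by +0.4 kcal/mol. For that change the class's median is +0.7 kcal/mol over 161 steps computed alike; eight of ten lie between +0.1 kcal/mol and +1.6 kcal/mol; this step lies inside that span. A next step of this class computed alike: its barrier at M06-2X/def2-TZVP plus the class's median, give or take 0.9 kcal/mol, is what to expect at ωB97M-V/def2-TZVP: it held in eight of ten or more of these steps. For this step too the sum came within the allowance: 58.0 kcal/mol, 0.3 kcal/mol from its barrier at ωB97M-V/def2-TZVP.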